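`CC(C)(C)[C@:3]1(C)[CH:6]=[CH:8][O:9]1>>CC(C)(C)/[C:3](C)=[CH:6]/[CH:8]=[O:9]`

`C[C@:3]1(Cl)[CH:6]=[CH:8][O:9]1>>C/[C:3](Cl)=[CH:6]\[CH:8]=[O:9]`

The pair shown is made of two reactions of a single class: from left to right as drawn, a four-electron ring opening of a 2H-oxete each time.

The single change between the two structures is the group on C3: a tert-butyl group in the tert-butyl member, a chlorine atom in the chloro member. On the left-hand side of each reaction stands a four-membered ring holding one oxygen atom and one carbon-carbon double bond. In that ring, C3 is bonded to O9 and to C6, and the double bond joins C6 and C8. On the right-hand side of each reaction stands an open chain that ends in an aldehyde group. For both members, the O9-C3 bond breaks, C3-C6 rises to a double bond, O9-C8 rises to a double bond, and C6-C8 drops to a single bond. The varied group stands on C3 on each side, directly on an atom whose bonds change: on the left-hand side C3 is one end of the O9-C3 bond, and on the right-hand side it is one end of the C3-C6 double bond.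

What is compared throughout is the electronic reaction energy in the gas phase; reactants and products keep the structures optimised at B3LYP-D3(BJ)/def2-SVP, at whichever level their energy is computed; lower means more negative or less positive, and a lower member is named only where the two differ by more than 1.0 kcal/mol; either member's reaction energy is a difference between the reactant and the product, each at its lowest located minimum: right-hand side less left-hand side. The tert-butyl member has a reaction energy of -25.8 kcal/mol at B3LYP-D3(BJ)/def2-SVP, the chloro member one of -29.5 kcal/mol; the two differ by 3.7 kcal/mol, with the chloro member the lower. The reaction energies at B3LYP-D3(BJ)/def2-TZVP are -27.2 kcal/mol (the tert-butyl member) and -29.6 kcal/mol (the chloro member); the chloro member's reaction energy is the lower of the two, by 2.4 kcal/mol. The difference, the chloro member's reaction energy less the tert-butyl member's, is what a formal exchange would cost or give: the chloro member's reaction forwards together with the tert-butyl member's backwards. From B3LYP-D3(BJ)/def2-SVP to B3LYP-D3(BJ)/def2-TZVP, -1.4 kcal/mol is the shift of the tert-butyl member's reaction energy and -0.1 kcal/mol that of the chloro member's; the difference was -3.7 kcal/mol and becomes -2.4 kcal/mol: a change of 1.3 kcal/mol. The count for this class covers 368 pairs built from 264 reactions: a pair's difference changes by a median of 0.6 kcal/mol, against 0.9 kcal/mol for a reaction energy alone, both as sizes; in eight pairs out of ten the change is 1.2 kcal/mol or less; ranking is possible at B3LYP-D3(BJ)/def2-SVP for 303 pairs: at B3LYP-D3(BJ)/def2-TZVP the ranking comes out the same in 286, opposite in none, too close to call in 17; that count includes this pair. For a pair of the class that was not counted, estimate the difference at B3LYP-D3(BJ)/def2-TZVP by the one at B3LYP-D3(BJ)/def2-SVP; eight times out of ten the two lie within 1.2 kcal/mol; the lower member stays the lower in 286 of 303 pairs that can be ranked; one reaction energy alone shifts by 0.9 kcal/mol in the median, more than the 0.6 kcal/mol of a difference but short of double; the 1.2 kcal/mol reflects how the differences scatter, not how accurate either level is. Carried over unchanged, this pair's difference would be off by 1.3 kcal/mol, outside the 1.2 kcal/mol allowed; and the chloro member keeps the lower reaction energy from B3LYP-D3(BJ)/def2-SVP to B3LYP-D3(BJ)/def2-TZVP.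

How often such an estimate holds was counted on some computed cases of the class; for further cases it may hold less often.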